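The exam question asks which bonds change in the step `C(C)(C)(C)[C@H]1CS[C@@H](SC1)c1[c:7]c(OC[CH:2]=[CH2:5])ccc1[N+]([O-])=O>>[O-][N+](=O)c1c([C@H]2SC[C@@H](CS2)C(C)(C)C)[c:7]2c(OC[C@@H:2]2[CH2:5])cc1`, what they measure at the transition state, and how high the barrier is.

C7 carries no hydrogen and stands in the benzene ring between two substituted ring carbons. One of these bears the allyloxy group. The other bears a six-membered ring with two sulfur atoms and a tert-butyl group, and the nitro group stands on its other neighbour in the benzene ring. C2 is the inner alkene carbon, bonded to the methylene group on oxygen, and C5 is the terminal methylene carbon. What happens here is a closure of a five-membered ring by an aryl radical at an allyl group. C2-C7 forms, and C5-C2 becomes a single bond. In the product, the new ring has five members and holds the oxygen atom, and C5 stands outside that ring as a methylene end with an unpaired electron.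

How far apart are the two joining carbons at the transition state, and how long is the alkene bond there? The drawn double bond appears in the calculation with C5-C2 measuring 1.32 Å at the path's reactant end. The calculation then places the two carbons at C2-C7 measuring 2.36 Å at the saddle point, with C5-C2 at 1.34 Å at the saddle. Next comes C2-C7 measuring 1.54 Å at the path's end, with C5-C2 measuring 1.48 Å at the product end.

How high does the barrier lie, and where does the step finish in energy? For the energies, values are gas-phase free energy (low modes after Grimme, 1 atm and 298 K), counted from the path's first minimum. The neural network potential OrbMol v2 supplied the energies and coordinates. The calculation assigns this ring closure a 2.9 kcal/mol barrier. For the whole step, the computed result is a reaction energy of -29.4 kcal/mol from start to end of the path. A single starting conformer stands behind the barrier. The potential aims to copy ωB97M-V with def2-TZVPD.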